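How high is the barrier of the step `COC(=O)C[N+:8](=[CH2:7])[O-:6].Brc1ccc([C:4]#[CH:2])cc1>>COC(=O)C[N:8]1[CH2:7][C:4](c2ccc(Br)cc2)=[CH:2][O:6]1`, and how far does that number differ from level to level?

Two bonds have to be made, C7-C4 and O6-C2, and the drawing has none that breaks outright. C7 is the methylene carbon of the left-hand molecule, doubly bonded to N8, which carries the positive formal charge and the chain with the ester group. O6 sits on N8 and carries the negative formal charge. On the other partner, C4 bears the bromophenyl group and C2 is the terminal carbon with its hydrogen. C7 therefore joins the aryl-bearing carbon, and O6 joins the terminal one. C7-N8 drops to a single bond. C4-C2, triple as drawn, is the double bond of the product. The charges on N8 and O6 are gone from the drawn product, and N8, C7, C4, C2 and O6 make up its five-membered ring.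

The step drawn here, read from left to right, is a 1,3-dipolar cycloaddition of a nitrone to an alkyne.

At the saddle point the reacting atoms form a ring of five atoms. This saddle point and the minima on both sides were optimised at B3LYP-D3(BJ)/def2-SVP, and each of the other levels is a single point on those structures. What is open can be put as two questions. How high is the climb to the saddle point at the level of the optimisation? What do the other levels give for the climb and for the whole step?

The setting, unless another is named: electronic energy, B3LYP-D3(BJ)/def2-SVP, the gas phase, with a barrier measured from the separated molecules.

The climb comes to a 4.9 kcal/mol barrier in electronic energy above the separated molecules at B3LYP-D3(BJ)/def2-SVP in the gas phase. For the whole step the calculation has a -54.2 kcal/mol reaction energy in electronic energy between the separate, relaxed molecules of the two sides at B3LYP-D3(BJ)/def2-SVP in the gas phase.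

Now the basis set changes and the functional stays. The first single point has a 3.8 kcal/mol barrier in electronic energy above the separated molecules at B3LYP-D3(BJ)/6-31G(d)//B3LYP-D3(BJ)/def2-SVP in the gas phase. Its value for the whole step is a -56.7 kcal/mol reaction energy in electronic energy between the separate, relaxed molecules of the two sides at B3LYP-D3(BJ)/6-31G(d)//B3LYP-D3(BJ)/def2-SVP in the gas phase.

The next basis set, with the functional still unchanged, brings a 10.4 kcal/mol barrier in electronic energy above the separated molecules at B3LYP-D3(BJ)/def2-TZVP//B3LYP-D3(BJ)/def2-SVP in the gas phase. Beside it stands a -45.8 kcal/mol reaction energy in electronic energy between the separate, relaxed molecules of the two sides at B3LYP-D3(BJ)/def2-TZVP//B3LYP-D3(BJ)/def2-SVP in the gas phase. In electronic energy in the gas phase, the change from B3LYP-D3(BJ)/def2-SVP to B3LYP-D3(BJ)/def2-TZVP//B3LYP-D3(BJ)/def2-SVP raises the barrier, counted from the separated molecules, by 5.5 kcal/mol.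

The final single point keeps that basis set and changes the functional. For the saddle point it yields a 13.0 kcal/mol barrier in electronic energy above the separated molecules at ωB97X-D/def2-TZVP//B3LYP-D3(BJ)/def2-SVP in the gas phase. The whole step there comes to a -51.1 kcal/mol reaction energy in electronic energy between the separate, relaxed molecules of the two sides at ωB97X-D/def2-TZVP//B3LYP-D3(BJ)/def2-SVP in the gas phase. In electronic energy in the gas phase, the change from B3LYP-D3(BJ)/def2-SVP to ωB97X-D/def2-TZVP//B3LYP-D3(BJ)/def2-SVP raises the barrier, counted from the separated molecules, by 8.1 kcal/mol.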